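On the whiteboard we write the first reaction, `C[C:14]1([C:5](N)=[O:11])N[N:8]1[NH2:12]>>[H]/[N:12]=[N:8]/N/[C:14](C)=[C:5](/N)[OH:11]`, and under it the second reaction, `C/[N:10]=[N+:9](/[NH-:7])[C:6](C)=O>>C/[N:10]=[N:9]/[NH:7][C:6](C)=O`. We take our time with the drawings and begin at the top.

What goes in is one molecule, `C[C:14]1([C:5](N)=[O:11])N[N:8]1[NH2:12]`. Its core is a ring of three atoms: the carbon C14, an unlabelled nitrogen that carries one hydrogen, and the nitrogen N8. C14 has four heavy neighbours: the two ring nitrogens, a methyl group, and the carbonyl carbon C5 of a primary amide group. In that group C5 is doubly bonded to O11 and singly bonded to an amino nitrogen. N8 carries, outside the ring, the amino nitrogen N12, and one of the two hydrogens on N12 is H12.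

Now we follow the changes round. H12 leaves N12, and N12-H12 breaks. The same hydrogen lands on the carbonyl oxygen, and O11-H12 forms. In the ring, C14-N8 breaks, and with it the three-membered ring opens. Three neighbouring bonds adjust in the way the drawings show: N8-N12 rises to a double bond, C5-C14 rises to a double bond, and C5-O11 drops to a single bond. If we trace the atoms H12, N12, N8, C14, C5 and O11 with the pen, we come back to H12: at the transition state the reacting atoms form a ring of six atoms.

What comes out, `[H]/[N:12]=[N:8]/N/[C:14](C)=[C:5](/N)[OH:11]`, is an open chain. At one end stands N12 with its one remaining hydrogen, doubly bonded to N8. N8 is tied to the former ring nitrogen, which still bears its hydrogen and still holds C14. C14 keeps its methyl group and is now doubly bonded to C5, and C5 carries the amino group and the new hydroxyl group made of O11 and the former H12. New at the end are a chain of three nitrogens with a double bond in it and an enol; gone are the three-membered ring and the carbonyl group.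

All barriers here stand at ωB97M-V/def2-TZVP on geometries from B3LYP-D3(BJ)/def2-SVP in the gas phase; each barrier is counted from the minimum at the reactant end of the path. Zero-point and thermal terms come from a frequency calculation at B3LYP-D3(BJ)/def2-SVP, at 298.15 K. The first reaction's barrier in kcal/mol: electronic energy 21.9; with zero-point energy 18.9; enthalpy 18.7; free energy (harmonic, 1 atm) 18.7; free energy (low modes after Grimme, 1 M) 18.8.

We move down the board to the second reaction. What goes in is again one molecule, `C/[N:10]=[N+:9](/[NH-:7])[C:6](C)=O`. N10 bears a methyl group and is doubly bonded to N9. N9 is drawn with a positive formal charge and has two other neighbours: N7, which bears one hydrogen and a negative formal charge, and C6, the carbonyl carbon of an acetyl group. The change is a shift of the acetyl group from one nitrogen to its neighbour: C6-N9 breaks and N7-C6 forms. One bond breaks, one forms, and the hydrogen on N7 stays where it is. In the product, `C/[N:10]=[N:9]/[NH:7][C:6](C)=O`, the formal charges are gone, N9 has two neighbours, N10 and N7, and N7 is now the nitrogen of an amide, with C6 on one side and N9 on the other. The double bond between N10 and N9 is drawn on both sides of the arrow, and both methyl groups and the carbonyl oxygen are carried along untouched.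

From electronic energy to free energy, the second reaction's barrier in kcal/mol reads 20.1 (electronic energy), 18.7 (zero-point energy added), 18.6 (enthalpy), 18.8 (free energy, harmonic, 1 atm), 18.6 (free energy, low modes after Grimme, 1 M). A move of the standard state from 1 atm to 1 M changes neither free-energy barrier: one species goes in and one saddle point comes out in each reaction. The low modes' treatment after Grimme moves the first reaction's barrier by +0.1 and the second's by -0.2 kcal/mol in the last step, apart from the standard state.

Now we step back and look at both drawings. Both molecules contain three nitrogens linked in a row, at least one methyl group and a carbonyl group, and both products hold the same motif, a nitrogen-nitrogen double bond next to a nitrogen with one hydrogen. The drawings also differ in several ways. The first reaction opens a ring and the second has no ring at all. The second starts from a drawing with formal charges and the first from a neutral one. The first turns a carbonyl group into an enol, while the second keeps its carbonyl group and hands it to another nitrogen.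

Reading what moves in each, we note that in the first reaction a hydrogen is among the atoms whose bonds form or break, in the second reaction none is; both start from one molecule and end as one. The transfer of H12 from N12 to O11 has computed relatives: among the 320 reactions from one molecule, where a hydrogen goes from nitrogen to oxygen, the zero-point step has a median of -3.6 and its first and last tenth at -4.7 and -2.2 kcal/mol: the first reaction's, -3.0 kcal/mol, lies between these two tenths. Computed relatives of the acetyl shift exist too, and the second reaction's zero-point step, -1.4 kcal/mol, lies between the first and the last tenth of the 5,257 reactions from one molecule with no hydrogen among the atoms whose bonds form or break: median -1.9, first and last tenth -3.3 and -0.8 kcal/mol. Side by side, adding zero-point energy moves the first reaction's barrier by -3.0 and the second reaction's by -1.4 kcal/mol: the first reaction's step is the lower by 1.6 kcal/mol. Counting off the drawings, the molecule with the three-membered ring has three bonds to hydrogen in its methyl group, two in each amino group and one on the ring nitrogen, and the acetyl compound has three in each methyl group and one on the charged nitrogen; the first reaction has eight modes above 2,500 cm-1 in the reactant and seven at the saddle point; the second has seven and seven; in both the first count equals the number of bonds to hydrogen atoms. N12-H12 is the bond to hydrogen that breaks, and the modes above 2,500 cm-1 move the first reaction's barrier by -5.2 and the second's by 0.0 kcal/mol: the first reaction's part is the lower by 5.2 kcal/mol; all other modes together move the first's by +2.2 and the second's by -1.4 kcal/mol. With H12 on the move in one drawing and every hydrogen at rest in the other, we look at pairs of the same make-up: as in 79 of 100 pairs of this kind, the reaction with a hydrogen among the atoms whose bonds form or break has the lower zero-point step. The modes above 2,500 cm-1 are the stretches of the bonds to hydrogen; in the first reaction the hydrogen whose bond breaks has no such stretch at the saddle point, and that stretch's zero-point energy comes off the barrier. Last, we place the ring opening beside the acetyl shift: the first reaction's barrier is the higher by 1.8 kcal/mol in electronic energy; in free energy (low modes after Grimme, 1 M) no more than 1.0 kcal/mol lies between the two.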